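Which bonds are made and which are changed, between which labelled atoms, in the step `CC(=O)[C:6]#[N+:3][N-:4]C.C[C@@H](C(F)(F)F)[CH:5]=[O:2]>>CC(=O)[C:6]1=[N:3][N:4](C)[C@H:5]([C@@H](C)C(F)(F)F)[O:2]1`, and what stands at the reacting atoms?

The step drawn here, read from left to right, is a 1,3-dipolar cycloaddition of a nitrile imine to a carbonyl group.

Two bonds have to be made, C6-O2 and N4-C5, and none has to be broken outright. The left-hand molecule is the nitrile imine, a chain of C6, N3 and N4 with a formal positive charge on N3 and a formal negative charge on N4. C6 carries an acetyl group and N4 carries a methyl group. The second molecule is an aldehyde. C5 is its carbonyl carbon, doubly bonded to O2, and it bears one hydrogen and a side-chain carbon. That side-chain carbon is a stereocentre with a methyl group, a trifluoromethyl group and a hydrogen on it.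

The two ends of the nitrile imine take the two atoms of the carbonyl group: C6 bonds to the oxygen, O2, and N4 bonds to the carbon, C5. The product is one neutral molecule with a ring of five atoms: C6, N3, N4, C5 and O2. C6-N3, drawn as a triple bond in the nitrile imine, stands as a double bond in the product. O2-C5 drops to a single bond. The formal charges on N3 and N4 are absent from the product as drawn. C5 is a new stereocentre, drawn in one configuration, with O2, N4, a hydrogen and the side-chain carbon as its four substituents.

Electronic energies in the gas phase are used throughout; by reaction energy is meant the difference between the separate, relaxed molecules of the two sides; the two levels differ in how the energy is computed, not in the structures: the geometries are those of B3LYP-D3(BJ)/def2-SVP.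

From M06-2X/def2-TZVP to ωB97M-V/def2-TZVP this step's reaction energy goes from -57.0 kcal/mol to -59.5 kcal/mol: a shift of -2.5 kcal/mol.

Among the 67 steps counted for this class, shifts run from -2.9 kcal/mol to -1.3 kcal/mol in eight cases of ten, with a median of -2.0 kcal/mol; this step, one of those counted, lies inside that span.

For a further step of this class, take 2.0 kcal/mol off the value at M06-2X/def2-TZVP, and the result estimates that step's reaction energy at ωB97M-V/def2-TZVP, usually to within 0.9 kcal/mol, as far as that span reaches from the median; the margin tells how well the one level can stand in for the other in this class, not how accurate either is.

This step by the rule: -57.0 kcal/mol less 2.0 kcal/mol comes to -59.0 kcal/mol; the calculation at ωB97M-V/def2-TZVP has -59.5 kcal/mol; the difference, 0.5 kcal/mol, is inside the margin.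

How often such an estimate holds was counted on some computed cases of the class; for further cases it may hold less often.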